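The forecaster reasoned that this alkyne should be only mildly activated. The reaction as drawn: `N1CCC[C@@H](c2nnn(n2)C[C:7]#[CH:1])C1.[N-:6]=[N+:2]=[N:5]C1CCCCC1>>n1nn(C[c:7]2[n:6][n:2][n:5]([cH:1]2)C2CCCCC2)nc1[C@H]1CNCCC1`. As drawn, the step is a cycloaddition of an azide to a terminal alkyne that gives the 1,4-triazole.

Reading the drawing: in the substrate C1 is the terminal alkyne carbon and C7 the internal one. C7 bears a methylene that links it to a nitrogen of the tetrazole ring, a ring of four nitrogens and one carbon. That ring carbon carries a saturated six-membered amine ring. In the cyclohexyl azide N5 bears the cyclohexyl ring, N2 is the central nitrogen and N6 the terminal one, with formal charges of plus on N2 and minus on N6. Two bonds form, C1-N5 and C7-N6, and the product is a triazole with the cyclohexyl ring on N5. C1 carries one hydrogen in both substrate and product.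

The forecaster thought the tetrazolylmethyl group should withdraw electrons through its methylene and lower the barrier only slightly. It reasoned that the group should have no conjugation with the triple bond. The cyclohexyl azide would offer no electronic help as an ordinary alkyl azide. The forecaster expected the main cost to be the bending of azide and alkyne. It argued that binding between the two molecules should add to the barrier, and that some of that contact might survive at the saddle point. In the forecaster's view those contacts would involve the tetrazole and the ring amine.

The forecaster expected both new bonds to form in one step, though not quite evenly. It pictured both forming bonds at comparable lengths in the transition state. It reasoned that C1-N5 should be slightly more advanced, because the azide nitrogen at that bond should carry much of the frontier orbital density. C7-N6 at the substituted alkyne carbon should lag slightly, and the asymmetry should be small.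

Now the calculation. Both energies and geometries were produced by the neural network potential OrbMol v2. The potential aims to copy ωB97M-V with def2-TZVPD. Energies and geometries both carry a correction from a small network taught on like steps at the potential's target DFT level. For the energies, the scale is gas-phase electronic energy, from the complex of the two partners. The barrier comes out as a 21.6 kcal/mol barrier. The blind forecast of 24.0 kcal/mol for the barrier was 2.4 kcal/mol too high. For the whole step the calculation shows a -73.7 kcal/mol reaction energy from one end of the path to the other. The barrier starts from a single conformer and arrangement of the partners, and a lower one may exist.

For the bonds, GFN2-xTB provided charges and Wiberg bond orders. The product has a C1-N5 separation of 1.35 Å at the path's end and C7-N6 at 1.35 Å at the product end of the path.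

Now the saddle point. The alkyne carbons show C1-C7 with a bond order of 2.60 at the saddle point, and the azide gives N5-N2 with a bond order of 1.49 and N2-N6 with a bond order of 2.08. The two forming bonds carry C1-N5 with a bond order of 0.26 and C7-N6 with a bond order of 0.25. The optimised geometry places C1-N5 at 2.10 Å in the transition structure. The forecast of 2.12 Å for C1-N5 lay 0.02 Å too long. The other forming bond sits at C7-N6 at 2.18 Å at the transition state. The guess of 2.20 Å for C7-N6 lay 0.02 Å too long.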